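`N#CC[N:9]=[N+:4]=[N-:6].C[C:7](C1CCC1)=[CH2:3]`

I begin with what both reactions share. The alkene is the same in each: `[CH2:3]=[C:7](C)C1CCC1`. C3 is its methylene end, and C7 carries the methyl group and a four-membered ring. Each partner is an azide with the chain N9, N4, N6. In each reaction N9-C3 forms and N6-C7 forms, and a five-membered ring closes. C3-C7 drops to a single bond. N9-N4 drops to a single bond as well.

I write out the cyanomethyl member: `N#CC[N:9]=[N+:4]=[N-:6].C[C:7](C1CCC1)=[CH2:3]>>C[C@:7]1(C2CCC2)[N:6]=[N:4][N:9](CC#N)[CH2:3]1`. The methoxymethyl member has `COC[N:9]=[N+:4]=[N-:6]` as its azide. The alkene stays untouched. One thing varies: the group on N9.

Where does that group sit? It sits directly on a reacting atom, N9, the atom that takes up the new bond to C3. N6 is the other end of the chain, two bonds away from N9. I have three questions. How high is the barrier in each member? Does the change show up at N9-C3, on the atom carrying the group, or at N6-C7, at the other end? What happens on N6 itself?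

I need the energies now. Unless something else is named, an energy here is an electronic energy at ωB97M-V/def2-TZVP on geometries from B3LYP-D3(BJ)/def2-SVP in the gas phase and a barrier is counted from the separated molecules. Then the barrier: from the cyanomethyl member to the methoxymethyl member the barrier in electronic energy above the separated molecules at ωB97M-V/def2-TZVP//B3LYP-D3(BJ)/def2-SVP in the gas phase goes up by 2.2 kcal/mol, from 18.9 kcal/mol to 21.1 kcal/mol.

Next I look inside the two transition states. Bond orders are Wiberg bond orders in the IAO basis and charges are IAO charges, at B3LYP-D3(BJ)/def2-SVP. The transition state is early in both members.

I start at the atom with the group, so N9-C3 is my bond to check. The two members are about the same in the N9-C3 distance, the charge on N9, the charge on C3 and the charge on C7, all at the transition state.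

Now I move along the chain to N6-C7. N6-C7 at the transition state of the methoxymethyl member, 2.22 Å, is longer than that bond at the transition state of the cyanomethyl member, 2.18 Å.

How do the two new bonds compare inside each member? I take the cyanomethyl member, then the methoxymethyl member. N9-C3 at the transition state of the cyanomethyl member, 2.19 Å, and N6-C7, 2.18 Å, are about the same. N9-C3 at the transition state of the methoxymethyl member, 2.17 Å, is shorter than N6-C7, 2.22 Å.

What charge sits on N6, the end of the azide chain? The charge on N6 at the transition state of the methoxymethyl member, -0.18 e, is more negative than that at the transition state of the cyanomethyl member, -0.15 e.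

Where does the step end? Each product is the closed five-membered ring, with N9 still bearing its group and N4 doubly bonded to N6. The reaction energy in electronic energy between the separate, relaxed molecules of the two sides at ωB97M-V/def2-TZVP//B3LYP-D3(BJ)/def2-SVP in the gas phase for the cyanomethyl member, -36.3 kcal/mol, is lower than that for the methoxymethyl member, -34.8 kcal/mol.

I have one last pair of barriers to set down, taken on the method that made the geometries. The barrier in electronic energy above the separated molecules at B3LYP-D3(BJ)/def2-SVP in the gas phase for the cyanomethyl member, 12.2 kcal/mol, is lower than that for the methoxymethyl member, 14.0 kcal/mol.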